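Start with what the drawing alone can tell. The diene `[CH2:5]=[CH:4]/[CH:3]=[CH:2]/F` carries a fluorine on its terminal atom C2, and its other terminal atom, C5, is a methylene end. The partner `[CH2:9]=[C:1](Br)C(=O)OC` carries bromine and the ester group on C1, and its other alkene carbon, C9, is again a methylene end. The second reaction keeps the diene and takes `[CH2:9]=[C:1](F)C(=O)OC` as partner, with fluorine in the place of bromine on C1. C2-C1 and C5-C9 are the two bonds that form, and the six reacting atoms make a ring in an endo transition state, with the ester carbonyl group s-cis to the reacting double bond beside it. The halogen that varies sits on C1, an atom that gains a bond.

What should the swap do to the barrier? The forecaster reasoned that fluorine on C1 would feed its lone pairs into the alkene and undo part of what the ester group does. Bromine was expected to donate less and to leave a lower-lying accepting orbital for the diene. The forecaster also held that bromine should carry a partial positive charge on C1 with less trouble than fluorine, which is probably mistaken: in the usual picture fluorine is the better π donor, and the charge that builds up next to the ester group is negative. Bromine's size should cost something near the fluorine on C2, and fluorine should gain some relief as C1 pyramidalizes. The forecaster concluded that the electronic effect of bromine would outweigh that cost, and that the bromo member would have the lower barrier. The forecaster guessed a definite size for the gap as well.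

Barriers are counted from the separated molecules; unless something else is named they are given in electronic energy, in the gas phase, at ωB97M-V/def2-TZVP//B3LYP-D3(BJ)/def2-SVP. The blind forecast that the bromo member would have the lower barrier holds: the barrier in electronic energy above the separated molecules at ωB97M-V/def2-TZVP//B3LYP-D3(BJ)/def2-SVP in the gas phase for the bromo member, 15.9 kcal/mol, is lower than that for the fluoro member, 18.7 kcal/mol. As for the size, the blind forecast of 1.5 kcal/mol for the gap by which the bromo member would lie below the other, both barriers taken in electronic energy above the separated molecules at ωB97M-V/def2-TZVP//B3LYP-D3(BJ)/def2-SVP in the gas phase, came out 1.3 kcal/mol too small, which counts as a hit. How wide is the gap in the calculation, counted from one member to the other? The barrier in electronic energy above the separated molecules at ωB97M-V/def2-TZVP//B3LYP-D3(BJ)/def2-SVP in the gas phase of the bromo member lies 2.8 kcal/mol below that of the fluoro member.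

Now to the two transition states. The halogen stands on C1, and the bond to ask about next is the one that closes at that atom. C2-C1 at the transition state of the fluoro member, 2.50 Å, is shorter than that bond at the transition state of the bromo member, 2.64 Å. What of the bond between the methylene ends, C5-C9? C5-C9 at the transition state of the bromo member, 2.00 Å, is shorter than that bond at the transition state of the fluoro member, 2.05 Å.

A distance is one measure; how far has each bond come in bond order? By bond order is meant the Wiberg bond order in the IAO basis, at B3LYP-D3(BJ)/def2-SVP. C5-C9 is further along than C2-C1 at the transition state of the bromo member, and C5-C9 is further along than C2-C1 at the transition state of the fluoro member. What of the progress of the two bonds taken on average? The mean share of their change in bond order that the two forming bonds have made at the transition state of the fluoro member, 35%, and that at the transition state of the bromo member, 34%, are about the same. Where on the path do the two saddle points sit? The transition state is early in both members. How evenly do the two bonds change? The synchronicity at the transition state of the bromo member, 0.56, is smaller than that at the transition state of the fluoro member, 0.64.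

And where does the step end, with the new ring in place? The reaction energy in electronic energy between the separate, relaxed molecules of the two sides at ωB97M-V/def2-TZVP//B3LYP-D3(BJ)/def2-SVP in the gas phase for the bromo member, -50.4 kcal/mol, is lower than that for the fluoro member, -48.6 kcal/mol.

Does the barrier go along with a bond distance at the transition state?

In this pair the lower barrier in electronic energy above the separated molecules at ωB97M-V/def2-TZVP//B3LYP-D3(BJ)/def2-SVP in the gas phase goes with the longer C2-C1 distance at the transition state.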